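`COC/[CH:7]=[CH:8]/[CH:5]=[CH:6]/C.FC(F)C[CH:1]=[O:9]`

Study notes, drawing first. The four diene carbons run C7, C8, C5, C6, with double bonds at C7-C8 and C5-C6. C6 carries a methyl group and C7 a methoxymethyl group. In the other molecule C1 is the aldehyde carbon, double-bonded to O9, and it carries a difluoroethyl arm: a methylene group on C1, then a carbon with two fluorines.

The step as drawn: `COC/[CH:7]=[CH:8]/[CH:5]=[CH:6]/C.FC(F)C[CH:1]=[O:9]>>COC[C@@H:7]1[CH:8]=[CH:5][C@H:6](C)[O:9][C@H:1]1CC(F)F`.

As drawn, from left to right, this step is a hetero-Diels-Alder reaction of a diene with a heterodienophile.

Two bonds form, C7-C1 and C6-O9, and a six-membered ring with one oxygen closes. C1-O9 drops to a single bond, as do C7-C8 and C5-C6, while C8-C5 rises to a double bond. This path is the exo one.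

The forecaster reasoned that the difluoroethyl arm would pull on C1 through the chain. It thought that pull would be the main thing making an uncatalysed aldehyde a feasible partner. The forecaster argued that a carbonyl without Lewis acid help would be a poor partner, so the barrier should stand clearly above the all-carbon case. The forecaster expected the loss of the strong carbonyl pi bond to leave the step less exothermic than the all-carbon case. It expected a real release of energy all the same.

Time for numbers, and the convention first: unless the sentence names something else, read every energy as electronic energy at ωB97M-V/def2-TZVP on geometries from B3LYP-D3(BJ)/def2-SVP in the gas phase and every barrier as measured from the separated molecules. The calculation gives a barrier of 22.6 kcal/mol above the separated molecules, in electronic energy at ωB97M-V/def2-TZVP//B3LYP-D3(BJ)/def2-SVP in the gas phase. The blind forecast of 28.0 kcal/mol for the barrier in electronic energy above the separated molecules at ωB97M-V/def2-TZVP//B3LYP-D3(BJ)/def2-SVP in the gas phase turned out 5.4 kcal/mol too high.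

The kinds of energy come next, starting from that bare electronic value. Zero-point energy is the vibrational energy that a molecule keeps even in its lowest state. The first entry on the ladder is a barrier of 25.2 kcal/mol above the separated molecules, in electronic energy with zero-point energy at ωB97M-V/def2-TZVP//B3LYP-D3(BJ)/def2-SVP in the gas phase. Next stands a barrier of 24.1 kcal/mol above the separated molecules, in enthalpy at ωB97M-V/def2-TZVP//B3LYP-D3(BJ)/def2-SVP in the gas phase. The free-energy rung comes out as a barrier of 39.8 kcal/mol above the separated molecules, in free energy (harmonic, 1 atm) at ωB97M-V/def2-TZVP//B3LYP-D3(BJ)/def2-SVP in the gas phase. Treating the low modes separately gives a barrier of 40.2 kcal/mol above the separated molecules, in free energy (low modes after Grimme, 1 atm) at ωB97M-V/def2-TZVP//B3LYP-D3(BJ)/def2-SVP in the gas phase. Moving the standard state gives a barrier of 37.9 kcal/mol above the separated molecules, in free energy (harmonic, 1 M) at ωB97M-V/def2-TZVP//B3LYP-D3(BJ)/def2-SVP in the gas phase, and for the low-mode treatment a barrier of 38.3 kcal/mol above the separated molecules, in free energy (low modes after Grimme, 1 M) at ωB97M-V/def2-TZVP//B3LYP-D3(BJ)/def2-SVP in the gas phase.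

Everything so far counts from the separated molecules. A second starting point gives a barrier of 26.7 kcal/mol above the complex of the two partners, in electronic energy at ωB97M-V/def2-TZVP//B3LYP-D3(BJ)/def2-SVP in the gas phase. The last kind of energy from the ladder gives a barrier of 30.7 kcal/mol above the complex of the two partners, in free energy (low modes after Grimme, 1 M) at ωB97M-V/def2-TZVP//B3LYP-D3(BJ)/def2-SVP in the gas phase.

Now where the step leads. The step has a -29.0 kcal/mol reaction energy between the separate, relaxed molecules of the two sides, in electronic energy at ωB97M-V/def2-TZVP//B3LYP-D3(BJ)/def2-SVP in the gas phase. The blind forecast of -16.0 kcal/mol for the reaction energy in electronic energy between the separate, relaxed molecules of the two sides at ωB97M-V/def2-TZVP//B3LYP-D3(BJ)/def2-SVP in the gas phase turned out 13.0 kcal/mol too high. The path shows a -24.8 kcal/mol reaction energy between the minima at the two ends of the path, in electronic energy at ωB97M-V/def2-TZVP//B3LYP-D3(BJ)/def2-SVP in the gas phase. The same path gives a -21.2 kcal/mol reaction energy between the minima at the two ends of the path, in electronic energy at B3LYP-D3(BJ)/def2-SVP in the gas phase.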